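Notes for later. Bonds to track, by label, in `CC(=O)[N-:7]/[N+:8](C)=[N:3]/C.FC(F)[C:9]#[CH:2]>>CC(=O)[N:7]1[N:8](C)[N:3](C)[C:9](C(F)F)=[CH:2]1`: N3-C9 and N7-C2 are the two new ones. As drawn, from left to right, this step is a 1,3-dipolar cycloaddition of an azimine to an alkyne.

The left side has two molecules. The azimine is an open chain of three nitrogens, N7, N8 and N3, with N8 in the middle. N7 carries the formal minus charge and an acetyl group, attached through its carbonyl carbon. N8 carries the formal plus charge and a methyl group. N3 carries a second methyl group and is double-bonded to N8; on the product side, N3-N8 drops to a single bond. The alkyne has three carbons: C2 is the terminal carbon with its hydrogen, C9 carries the difluoromethyl group, and C9-C2 is drawn as a triple bond. In the product, C9-C2 is a double bond. No pair of bonded atoms comes apart in the drawing. The right side is one neutral molecule with no formal charges, built on a ring of five atoms: N7, N8, N3, C9 and C2, three nitrogens in a row and then two carbons.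

By reaction energy is meant the difference between the separate, relaxed molecules of the two sides; the energies are electronic, in the gas phase; the geometries come from B3LYP-D3(BJ)/def2-SVP and stay the same at both levels. At B3LYP/def2-SVP this step's reaction energy is -64.6 kcal/mol; at B3LYP-D3(BJ)/def2-SVP it is -72.1 kcal/mol; the shift is -7.5 kcal/mol. Among the 413 steps counted for this class, the shift has its median at -8.1 kcal/mol; -9.8 kcal/mol to -6.8 kcal/mol holds eight of ten; this step, one of those counted, lies inside that span. On a further step of the class, take 8.1 kcal/mol off its reaction energy at B3LYP/def2-SVP to estimate the one at B3LYP-D3(BJ)/def2-SVP; the margin is 1.7 kcal/mol, as far as that span reaches from the median; the margin is on the shift between the two levels alone, not on how accurate either level is. Applied to this step, the rule turns -64.6 kcal/mol into -72.7 kcal/mol (less 8.1 kcal/mol); the value computed at B3LYP-D3(BJ)/def2-SVP is -72.1 kcal/mol; the difference, 0.6 kcal/mol, is inside the margin. This step's reaction energy is better taken from ωB97M-V/def2-TZVP, which on the same geometries gives -69.3 kcal/mol.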